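The forecaster could see the two drawn molecules, the list of bonds that change, the level of theory and the medium; no energy, no length and no bond order of the calculation was before it. The whole step is `CC(=O)[N-:6][N+:9](C)=[CH2:5].C[C:3]#[C:8]Br>>CC(=O)[N:6]1[N:9](C)[CH2:5][C:3](C)=[C:8]1Br`, and partner A is `[CH2:5]=[N+:9](C)[N-:6]C(C)=O`, which bears C5, N6 and N9, and partner B is `C[C:3]#[C:8]Br`, which bears C3 and C8. In partner A the formally negative nitrogen N6 carries an acetyl group, the formally positive N9 carries a methyl group, and C5 is a methylene end. In partner B the triple bond joins C3, which bears a methyl group, to C8, which bears the bromine atom. In the product `CC(=O)[N:6]1[C:8](Br)=[C:3](C)[CH2:5][N:9]1C` a five-membered ring has closed. C5-C3 forms and N6-C8 forms, C5-N9 drops to a single bond, and C3-C8 drops to a double bond.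

The forecaster reasoned that the acetyl group would draw electron density away from N6 and leave C5 as the more reactive end of partner A. It reasoned that the bromine atom would polarise the triple bond, that C3 would then be the more electrophilic carbon, and that C8 would be left as the mate of the nitrogen. From this polarisation the forecaster expected the carbon-carbon contact to be the shorter of the two at the saddle point and the nitrogen-carbon contact the longer. For both lengths the forecaster assumed that cycloadditions of alkynes would reach their saddle point at moderate extension of the new bonds. The barrier was expected to lie on the high side for this family. The forecaster argued that the substituents on both alkyne carbons would get in the way, that the alkyne would lack an activating group, that the acetyl group would stabilise partner A, and that joining two molecules would carry an entropic cost. The forecaster concluded that limited bond formation combined with such a barrier should give a central transition state.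

The geometry comes before any energy. The optimised saddle point has a single imaginary frequency of 342i cm-1, and the path runs in one stage. The carbon-carbon contact appears as C5-C3 at 2.22 Å at the transition state, against C5-C3 at 1.51 Å at the product end of the path. On this length, the blind forecast of 2.20 Å for C5-C3 at the transition state came out 0.02 Å too short, which counts as a hit. The second contact of the ring is found as N6-C8 at 2.46 Å, and the same bond ends as N6-C8 at 1.41 Å at the product end of the path. The blind forecast of 2.50 Å for N6-C8 at the transition state came out 0.04 Å too long, which counts as a hit.

How high does this saddle point stand? A convention is needed for the answer: unless something else is named, an energy here is a free energy (harmonic, 1 M) at ωB97M-V/def2-TZVP on geometries from B3LYP-D3(BJ)/def2-SVP in the gas phase, and a barrier is counted from the separated molecules. The optimisation itself gives a barrier of 8.6 kcal/mol in electronic energy above the separated molecules at B3LYP-D3(BJ)/def2-SVP in the gas phase. This climb can be split between the two molecules: the 10.8 kcal/mol of electronic energy to distort partner A, the 13.3 kcal/mol of electronic energy to distort partner B and the electronic interaction energy of -15.5 kcal/mol between them add up to the barrier of 8.6 kcal/mol in electronic energy above the separated molecules at B3LYP-D3(BJ)/def2-SVP in the gas phase. A continuum of a polar solvent touches that figure as follows: going from the gas phase to the SMD (solvation model based on density) continuum model of acetonitrile at B3LYP-D3(BJ)/def2-SVP, in electronic energy, raises the barrier, counted from the separated molecules, by 1.2 kcal/mol. With the thermal terms included and the larger basis set, the step has a barrier of 24.0 kcal/mol in free energy (harmonic, 1 M) above the separated molecules at ωB97M-V/def2-TZVP//B3LYP-D3(BJ)/def2-SVP in the gas phase. As for that height, the blind forecast of 27.0 kcal/mol for the barrier in free energy (harmonic, 1 M) above the separated molecules at ωB97M-V/def2-TZVP//B3LYP-D3(BJ)/def2-SVP in the gas phase came out 3.0 kcal/mol too high. The ring closure ends with a reaction energy in free energy (harmonic, 1 M) between the separate, relaxed molecules of the two sides at ωB97M-V/def2-TZVP//B3LYP-D3(BJ)/def2-SVP in the gas phase that comes to -48.6 kcal/mol.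

There remains the place of the saddle point along the way from reactants to product, which is read from bond orders; bond orders are Wiberg bond orders in the IAO basis and charges are IAO charges, at B3LYP-D3(BJ)/def2-SVP. For the carbon-carbon bond, C5-C3 has covered 31% of the way to its product bond order at the transition state. For the nitrogen-carbon bond, N6-C8 has covered 18% of the way to its product bond order. The two bonds that give up order stand as C5-N9 with a bond order of 1.41 and C3-C8 with a bond order of 2.46. Across the pair of new bonds, on average the two forming bonds stand at 24% of their change in bond order. Regarding the position, the blind forecast that the transition state would be central does not hold: the transition state is early.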